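`N[C:2]1=[N:1][C:6](=O)[NH:3]C1>>N[C:2]1([N:1]=[C:6]=O)C[NH:3]1`

The steps classed with this one are steps that start from one molecule, taken from a public data set and computed anew; they share one pattern of bonds with it: a carbon-nitrogen bond forms, a carbon-nitrogen bond breaks, a carbon-nitrogen single bond becomes a double bond and a carbon-nitrogen double bond becomes a single bond. In the steps of one class the same bonds change and the same ones share an atom; the members have at most 10 non-hydrogen atoms.

C2 carries an amino group and is joined by a double bond to N1; its other ring neighbour is a methylene carbon. N1 bears no hydrogen and is joined by a single bond to C6, a carbonyl carbon. C6 is also bonded to N3, which holds one hydrogen and is tied to the same methylene carbon. The reactant is thus a five-membered ring of C2, N1, C6, N3 and the methylene carbon, with the carbonyl group between the two ring nitrogens and the amino group on the carbon of the ring double bond. In this step N3 turns from C6 to C2: the bond N3-C2 forms and the bond N3-C6 breaks. C2-N1 drops to a single bond, and C6-N1 rises to a double bond. At the saddle point the reacting atoms form a ring of four atoms. The product holds a new three-membered ring of C2, N3 and the methylene carbon, and an isocyanate group hangs from C2 through N1. C2 now bears four single bonds, to the amino nitrogen, N1, N3 and the methylene carbon. C6 now bears N1 and the oxygen, each by a double bond.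

Electronic energies in the gas phase, barriers from the minimum at the reactant end of the path; both levels on geometries from B3LYP-D3(BJ)/def2-SVP. This step's barrier is 67.6 kcal/mol at B3LYP-D3(BJ)/def2-SVP and 68.3 kcal/mol at ωB97M-V/def2-TZVP: it moves by +0.7 kcal/mol. Of its class 116 steps are computed alike: for them that move has a median of -1.3 kcal/mol, and eight of ten lie between -3.4 kcal/mol and +0.4 kcal/mol: this step lies over the upper end of that span. A median move of -1.3 kcal/mol is less than the scatter around it: the allowance counts for more than the median; for a next step of this class computed alike, add the class's median to its barrier at B3LYP-D3(BJ)/def2-SVP and allow 2.1 kcal/mol either way for the barrier at ωB97M-V/def2-TZVP: in the class itself that held for eight of ten or more of the steps. If nothing is added, this step's barrier at B3LYP-D3(BJ)/def2-SVP is 0.7 kcal/mol off the one at ωB97M-V/def2-TZVP; with the median added the sum reads 66.3 kcal/mol and misses by 2.0 kcal/mol: within the allowance; for this one step adding the median widens the miss; the allowance is the longer of the span's two sides from the median, so a step beyond the end nearer the median can still lie within the allowance. This step is itself among the 116 steps counted.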